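In `C=C[C:5]#[N+:8][O-:6].CC[C:4]#[C:3]C(=O)OC>>C=C[c:5]1[n:8][o:6][c:3](C(=O)OC)[c:4]1CC`, C5 carries a vinyl group, C4 an ethyl group and C3 a methyl ester group. The step drawn here, read from left to right, is a 1,3-dipolar cycloaddition of a nitrile oxide to an alkyne.

The nitrile oxide `C=C[C:5]#[N+:8][O-:6]` is an open chain of three atoms, C5, N8 and O6: C5 is triple-bonded to N8, N8 bears a formal positive charge, and O6, bonded to N8 alone, bears a formal negative charge. The alkyne `CC[C:4]#[C:3]C(=O)OC` has its triple bond between C4 and C3, with the carbonyl carbon of the ester group attached directly to C3. The product `C=C[c:5]1[n:8][o:6][c:3](C(=O)OC)[c:4]1CC` is an isoxazole, a single ring of five atoms. C5-C4 is a new bond on the product side, O6-C3 is a new bond there too, and the ring runs O6, N8, C5, C4, C3 and back to O6. As drawn, no bond breaks. On the product side, C5-N8 and C4-C3 are drawn as double bonds. N8 and O6 carry no formal charge there. On the reactant side C5, C4 and C3 each have two neighbours; on the product side each has three. O6 has one neighbour on the reactant side and two on the product side.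

A reaction energy is the difference between the separate, relaxed molecules of the two sides; both levels are run on one set of geometries, from B3LYP-D3(BJ)/def2-SVP; the comparison is of electronic energies in the gas phase. At B3LYP/def2-SVP this step's reaction energy is -72.1 kcal/mol; at B3LYP-D3(BJ)/def2-SVP it is -80.4 kcal/mol, a shift of -8.3 kcal/mol. In this class, with 231 steps counted, shifts run from -8.5 kcal/mol to -5.4 kcal/mol in eight cases of ten, with a median of -7.0 kcal/mol; among those counted, this step lies inside that span. For a further step of this class, its reaction energy at B3LYP/def2-SVP less 7.0 kcal/mol stands for the one at B3LYP-D3(BJ)/def2-SVP, give or take 1.6 kcal/mol, that span's farthest reach from its median; that margin is on the change of level alone. Worked on this step, -72.1 kcal/mol less 7.0 kcal/mol makes -79.1 kcal/mol; the calculation at B3LYP-D3(BJ)/def2-SVP has -80.4 kcal/mol; 1.3 kcal/mol apart, inside the margin.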